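`Fc1ccc([N:6]=[N+:9]=[N-:4])cc1.COC[CH:5]=[CH2:2]>>COC[C@H:5]1[N:4]=[N:9][N:6](c2ccc(F)cc2)[CH2:2]1`

`CC(C)(C)[N:6]=[N+:9]=[N-:4].COC[CH:5]=[CH2:2]>>COC[C@H:5]1[N:4]=[N:9][N:6](C(C)(C)C)[CH2:2]1`

One class holds both reactions shown: taken from left to right as drawn, either one is a 1,3-dipolar cycloaddition of an azide to an alkene.

The alkene on the left-hand side is common to both reactions: its terminal methylene carbon C2 is doubly bonded to C5, and C5 carries a methoxymethyl group. Beside it stands an azide, an unbranched chain of three nitrogens in which N6 bears the substituent, N9 carries a formal positive charge and the terminal N4 a formal negative charge. The right-hand side of each reaction is one neutral molecule holding a ring of five atoms: C2, C5, N4, N9 and N6, in that order around the ring. Two bonds are new on that side, N6-C2 and N4-C5, and they join the ends of the azide chain to the two alkene carbons. C2-C5 drops to a single bond, and N6-N9 drops to a single bond as well. Every pair of atoms bonded on the left-hand side is still bonded on the right-hand side, and the formal charges on N9 and N4 are gone.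

The one group that is changed is the substituent on N6. In the 4-fluorophenyl member it is a benzene ring bound to N6 through one ring carbon, with the fluorine further off, on the ring carbon opposite. In the tert-butyl member it is a quaternary carbon bound to N6 and bearing three methyl groups. On the left-hand side of each reaction this group sits directly on N6, an atom whose bonds change. On the right-hand side it sits on the same atom, now a ring nitrogen bonded to C2 and N9.

Two reaction energies within 1.0 kcal/mol of each other are too close to call; otherwise the more negative one is named as the lower; the four reaction energies are computed at B3LYP-D3(BJ)/def2-SVP for the gas phase; neither kind of energy has structures of its own: structures and harmonic frequencies are those of B3LYP-D3(BJ)/def2-SVP; a reaction energy is, for both members, the difference between the separate, relaxed molecules of the two sides, left-hand side subtracted from right-hand side; the zero-point-corrected energy of a molecule is its electronic energy together with what its harmonic vibrations hold at absolute zero.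

The 4-fluorophenyl member's reaction energy in electronic energy amounts to -31.0 kcal/mol, the tert-butyl member's to -28.3 kcal/mol: a difference of 2.7 kcal/mol, and the 4-fluorophenyl member lies lower.

The 4-fluorophenyl member has a reaction energy of -26.5 kcal/mol in the zero-point-corrected energy, the tert-butyl member one of -23.6 kcal/mol, so that the 4-fluorophenyl member lies 2.9 kcal/mol lower.

The tert-butyl member's reaction energy less the 4-fluorophenyl member's equals the energy of an exchange on paper, in which the tert-butyl member's reaction runs forwards and the 4-fluorophenyl member's backwards.

As the kind of energy changes, the 4-fluorophenyl member's reaction energy shifts by +4.5 kcal/mol, the tert-butyl member's by +4.7 kcal/mol: the difference goes from +2.7 kcal/mol to +2.9 kcal/mol, a change of 0.2 kcal/mol.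

Within the class (490 counted pairs from 505 reactions), 0.2 kcal/mol is the median size of a difference's change, 4.1 kcal/mol that of a reaction energy's shift; in eight pairs out of ten the change is 0.4 kcal/mol or less; a lower member is named in electronic energy in 350 pairs; in the zero-point-corrected energy that member stays lower in 336, gives way in none, and the call is too close in 14; that count includes this pair.

In the case of one more pair from this class, the difference in electronic energy serves as the estimate in the zero-point-corrected energy, to within 0.4 kcal/mol eight times out of ten; the ranking is kept in 336 of 350 ranked pairs; single reaction energies are shifted at least twice as much, 4.1 kcal/mol against 0.2 kcal/mol in the median; the accuracy of the harmonic treatment is not what these counts test.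

In this pair the difference changes by 0.2 kcal/mol, within the rule's 0.4 kcal/mol; the ranking is the same both times: the 4-fluorophenyl member lies lower in electronic energy and in the zero-point-corrected energy.

How often such an estimate holds was counted on some computed cases of the class; for further cases it may hold less often.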